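On seeing `[H]/[O+:2]=[C-:6]\C` and `C[CH:9]=C(O)O`, the forecaster thought of a carbene carbon, C6, that would insert itself between C9 and H9. Read off the drawings, the change is plain enough: C6-H9 forms, C6-C9 forms, C9-H9 breaks, and the one product is `CC(=C(O)O)C(C)O`. The three reacting atoms make a ring of three at the transition state.

What would have to be known to name a barrier? The forecaster reasoned that the product is an ordinary closed-shell alcohol, so that a great deal of energy should be released. It argued that the hydroxy group on C6 should make the carbene carbon a weaker electrophile, and that a vinylic bond to hydrogen should be reluctant to open. Against this, the forecaster judged C9 to be strongly nucleophilic, pushed by the two hydroxy groups at the other end of the double bond. It also expected attractive contacts between the hydroxy groups of the two partners to bring the saddle point down. From this balance the forecaster expected a moderate barrier.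

And the geometry? The forecaster pictured a tight triangle in which the bonding between C6 and C9 should be strong. It expected H9 to sit closer to C9 than to C6, so that C6-H9 should be clearly stretched beyond its final length. The forecaster concluded that the transition state would be early, since it expected much energy to be released and the hydrogen to be only partly transferred.

The energies are electronic energies at B3LYP-D3/TZVP in the gas phase, each side as the set optimised it, each molecule on its own: the energies and the saddle point come from the RGD1 data set, which assigned the saddle point to this reaction with a trained classifier and reports no path followed from it at a DFT level. Ours are the bond orders (Wiberg, IAO basis) and the IAO charges, at B3LYP-D3(BJ)/def2-SVP on the set's geometries.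

Where does the hydrogen sit at the saddle point? The optimised structure has a C6-H9 distance of 1.21 Å at the transition state, beside a C9-H9 distance of 1.41 Å. The guess that H9 would sit closer to C9 than to C6 does not hold. The forecast of 1.40 Å for C6-H9 was 0.19 Å too long.

How close have the two carbon atoms come? The same structure shows a C6-C9 distance of 2.30 Å. On this side of the triangle, the forecast of 1.95 Å for C6-C9 was 0.35 Å too short.

Lengths alone do not say how much bonding there is, and the bond orders have to be asked. In the calculation, the bond order of C6-H9 at the transition state, 0.61, is larger than that of C6-C9, 0.47, and the breaking bond keeps a bond order of 0.31 for C9-H9 at the transition state. The carbon-oxygen bond of the carbene has a bond order of 1.24 for C6-O2.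

What share of its whole change has each bond made? C6-H9 has made 65% of its change in bond order, and C6-C9 has made 48% of its change in bond order. C9-H9 has made 67% of its change in bond order. On average the three forming and breaking bonds stand at 60% of their change in bond order. As to the look of the saddle point, the blind forecast that the transition state would be early does not hold: the transition state is central.

What does the step release? The computed energies yield a reaction energy of -67.7 kcal/mol. For the way back there is an 89.6 kcal/mol reverse barrier above the product.

How high is the climb in the forward direction? The calculation finds a barrier above the separate reactants that comes to 21.9 kcal/mol. The blind forecast of 14.0 kcal/mol for the barrier was 7.9 kcal/mol too low.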